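`c1(C(F)(F)F)ccccc1Cn1c(CC(F)(F)F)nc2c1cc(Cl)[c:7](c2)[Cl:6].[n-:2]1cccn1`

Two bonds carry this step, C7-N2 and C7-Cl6, and here they are in the drawing: `c1(C(F)(F)F)ccccc1Cn1c(CC(F)(F)F)nc2c1cc(Cl)[c:7](c2)[Cl:6].[n-:2]1cccn1>>FC(F)(Cc1n(c2cc([c:7](cc2n1)-[n:2]1nccc1)Cl)Cc1c(cccc1)C(F)(F)F)F.[Cl-:6]`. C7-N2 is the new bond and C7-Cl6 breaks. The change drawn is an attack of an anionic nucleophile on an aromatic carbon that bears a halogen. Reading the drawing the way I read any scheme, N2 of the pyrazolide carries the negative charge, and C7 of the substrate carries Cl6. The ring carbon next to C7 holds a second chlorine, and that chlorine stays put in the product. Both trifluoromethyl groups come through unchanged as well. In the product the five-membered ring hangs on C7 through N2, and Cl6 is a chloride ion with the negative charge.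

So when someone hands me a barrier for this step, what exactly am I being handed? How high is the saddle point, what kind of energy is that height quoted in, and where does the count begin?

For the first number, counting starts at the separate molecules, with gas-phase electronic energy, save where noted. The neural network potential OrbMol v2 provided the structures and energies. On that reckoning the step has a barrier of 2.3 kcal/mol above the separated molecules, in electronic energy. The barrier comes from a single starting conformer.

Next comes the kind of energy. The barrier counted from the isolated molecules rises by 13.2 kcal/mol when free energy (1 atm, 298 K, Grimme's treatment of low modes) is used instead of electronic energy. The treatment of low modes after Grimme gives each vibration an entropy between that of a harmonic oscillator and that of a free rotor, with softer vibrations lying closer to the rotor, while zero-point energy and enthalpy stay harmonic. The step then has a barrier of 15.5 kcal/mol above the separate molecules, in free energy.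

Now the zero, the other choice behind any quoted barrier. With two partners I can count from the isolated molecules or from the two held as one unit. The electronic barrier is 34.2 kcal/mol higher from the partners' complex than from the separated molecules. The same saddle point then carries a barrier of 36.5 kcal/mol above the complex of the two partners, in electronic energy. Its free-energy figure is a barrier of 35.7 kcal/mol above the partners' complex, in free energy.

Where does the step lead? This step has a reaction energy of -12.8 kcal/mol between the two end minima, with the products still together as one complex (a count from the complex of the reactants, not from the separated molecules), in electronic energy. The potential was built to copy ωB97M-V in def2-TZVPD. The energy of the saddle point was lowered by three tenths of a kcal/mol, to agree with DFT on steps of this kind.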